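Notes to self on a pair of cycloadditions that differ in one group. The methyl member is `C[C:7]1=[CH:1]C[CH:2]=[CH:8]1.FC(F)(F)[CH:4]=[O:9]>>C[C:7]1=[CH:8][C@H:2]2C[C@@H:1]1[C@@H:4](C(F)(F)F)[O:9]2`, the chloro member is `Cl[C:7]1=[CH:1]C[CH:2]=[CH:8]1.FC(F)(F)[CH:4]=[O:9]>>FC(F)(F)[C@@H:4]1[C@H:1]2C[C@H:2]([CH:8]=[C:7]2Cl)[O:9]1`. In both, a five-membered ring diene meets the aldehyde `[O:9]=[CH:4]C(F)(F)F`, which carries a trifluoromethyl group on C4. The dienes are `C[C:7]1=[CH:1]C[CH:2]=[CH:8]1` and `Cl[C:7]1=[CH:1]C[CH:2]=[CH:8]1`. The varied group sits on C7. C7 takes on no new bond itself, but it is directly joined to C1, one of the two diene ends. The other end, C2, is two atoms away from C7, with C8 in between.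

As drawn, two bonds form: C1-C4 is a new bond and C2-O9 is a new bond. C7-C8 rises to a double bond, while C1-C7 drops to a single bond, C8-C2 drops to a single bond and C4-O9 drops to a single bond. The reacting atoms form a ring of six atoms at the transition state, endo for both members.

Questions to carry along: what does the swap on C7 do to the barrier? Which new bond has come further at each transition state, the one at the neighbour of C7 or the remote one? Where does each reaction end?

Convention for the energies: what follows is electronic energy at ωB97M-V/def2-TZVP on geometries from B3LYP-D3(BJ)/def2-SVP in the gas phase wherever nothing else is named, with each barrier counted from the separated molecules. For the swap itself, going from the methyl member to the chloro member raises the barrier in electronic energy above the separated molecules at ωB97M-V/def2-TZVP//B3LYP-D3(BJ)/def2-SVP in the gas phase by 2.5 kcal/mol, from 8.4 kcal/mol to 10.9 kcal/mol.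

Now the transition states; charges are IAO charges and bond orders are Wiberg bond orders in the IAO basis, at B3LYP-D3(BJ)/def2-SVP. The group stands next to C1. The bond to ask about is C1-C4, set against C2-O9. In the calculation, C1-C4 is further along than C2-O9 at the transition state of the methyl member. Likewise, at the transition state of the chloro member, C1-C4 is further along than C2-O9. As for the place on the path, the transition state is central in both members. For the rest of the transition-state quantities, the two members are about the same in the mean share of their change in bond order that the two forming bonds have made, the charge on C1, the charge on C2, the charge on C4, the charge on O9 and the synchronicity, all at the transition state.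

Where the step ends: the reaction energy in electronic energy between the separate, relaxed molecules of the two sides at ωB97M-V/def2-TZVP//B3LYP-D3(BJ)/def2-SVP in the gas phase for the methyl member, -21.7 kcal/mol, is lower than that for the chloro member, -19.9 kcal/mol.

Finally the geometry's own level, for my later check: the barrier in electronic energy above the separated molecules at B3LYP-D3(BJ)/def2-SVP in the gas phase for the methyl member, 3.8 kcal/mol, is lower than that for the chloro member, 6.1 kcal/mol.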